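Take this step as drawn, with labels on the reacting atoms: `C=CC[N:2]=[N+:8]=[N-:1].COB(OC)[C:5]#[CH:6]>>C=CC[n:2]1[n:8][n:1][cH:6][c:5]1B(OC)OC`. What sits on those atoms, and what sits next to them? Start on the left with `C=CC[N:2]=[N+:8]=[N-:1]`. Its three nitrogens form a chain: N2, N8, N1. N2 carries the allyl group, a methylene carbon bonded to N2 with a vinyl end beyond it. N8, in the middle of the chain, carries no group and has the formal positive charge. N1, at the end of the chain, carries no group either and has the formal negative charge.

Now the partner, `COB(OC)[C:5]#[CH:6]`. You see two carbons joined by a triple bond, C5 and C6. C5 carries a boron atom, and that boron carries two methoxy groups. C6 carries one hydrogen. So the two ends of the alkyne differ as drawn: one end bears boron, the other hydrogen.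

As drawn, from left to right, this step is a 1,3-dipolar cycloaddition of an azide to an alkyne.

What do you have to draw to get from the left side to the right? Pair the atoms by their labels. N2 goes with C5, and N1 goes with C6. The N2-C5 bond forms, and the N1-C6 bond forms. That makes two new bonds, and no bond breaks as drawn.

And what do you get? The product is `C=CC[n:2]1[n:8][n:1][cH:6][c:5]1B(OC)OC`. Its ring has five members, three nitrogens and two carbons. Walk around it: N2 is bonded to N8, N8 to N1, N1 to C6, C6 to C5, and C5 back to N2.

Where have the groups gone? The allyl group stays on N2. The boron with its two methoxy groups stays on C5. These two ring atoms are neighbours, so the two groups stand on adjacent atoms of the ring. The hydrogen stays on C6, which is now bonded to N1. N8 and N1 carry no group in the product, and the formal charges of the azide are gone. C5-C6 is drawn as a triple bond in the alkyne and as a ring bond in the product. N8-N1 is drawn as a double bond in the azide and as a ring bond in the product. The vinyl end of the allyl group is drawn the same on both sides.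

At B3LYP-D3(BJ)/def2-SVP in the gas phase: electronic energies, counted from the complex of the two partners; a bond's progress is the share made of its change in Wiberg bond order between the path's two ends. This step's barrier is 17.7 kcal/mol and its reaction energy -62.7 kcal/mol. The saddle point has N2-C5 at 2.31 Å (bond order 0.23) and N1-C6 at 1.98 Å (bond order 0.42). On the mean the two forming bonds have come 24% of their way at the saddle point; the 145 steps of its class computed alike show a median of 22%, eight of ten between 21% and 24%: this step lies at the upper edge of that span, within a point of its end. Cut in two at their median reaction energy, -66.6 kcal/mol, these steps stand so: the more downhill half has its saddle points at a median of 21%, the other half at 22%: within a point of each other: in this class the two halves do not part; this step is of the less downhill half. From class to class: of the 87 classes computed alike, the third whose median reaction energies are the most downhill (-107.9 kcal/mol to -31.5 kcal/mol) has its classes' saddle points at a median of 27%, the middle third 39%, the third at the uphill end (-9.5 kcal/mol to +39.7 kcal/mol) 51%; this step's class, at -66.6 kcal/mol, is of the first third; for related steps textbooks know this direction, the more downhill the earlier the saddle point, as the Hammond postulate. Within 2 points of the median of this step's class: there lie eight of ten or more of its steps, and so much a next step of the class has to allow for.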